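Which of the two new carbon-carbon bonds has come further at the transition state, and how high is the barrier to reach it?

The step as drawn is `O=[C:8]=[C:6](F)F.CC[C:7]#[C:9]OC(C)=O>>CC[C:7]1=[C:9](OC(C)=O)[C:6](F)(F)[C:8]1=O`. The step drawn here, read from left to right, is a [2+2] cycloaddition of a ketene with an alkyne to a cyclobutenone. Partner A is `O=[C:8]=[C:6](F)F`, which bears C6 and C8, and partner B is `CC[C:7]#[C:9]OC(C)=O`, which bears C7 and C9. C6 bears two fluorine atoms and C8 the oxygen of the carbonyl group; C7 bears an ethyl group and C9 the oxygen of an acetate group. Two bonds form, C6-C9 and C8-C7. C6-C8 drops to a single bond. C7-C9, drawn as a triple bond, stands as a double bond in the product. The product holds a four-membered ring. Do both new bonds close at one pace, or does one lead? Which partner gives up electrons, and what does it cost to bend each partner into shape?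

The optimised saddle point has lengths of 2.86 Å for C6-C9 and 1.99 Å for C8-C7 at the transition state. In the product, the same two bonds show a C6-C9 distance of 1.51 Å at the product end of the path and a C8-C7 distance of 1.49 Å. Charges are IAO charges and bond orders are Wiberg bond orders in the IAO basis, at B3LYP-D3(BJ)/def2-SVP. How far has each new bond come? The transition state carries a C8-C7 bond order of 0.34 at the transition state and a C6-C9 bond order of 0.05. C8-C7 has made 33% of its change in bond order, and C6-C9 has made 5% of its change in bond order. The motion across the saddle point tells the same bonds apart: the calculation finds a single imaginary frequency of 272i cm-1, and of the stretching of the two forming bonds in the imaginary mode, C8-C7 makes up 95%. Along the path C8-C7 changes before C6-C9, and the path runs in two stages through a single transition state, with no minimum between them. Where between reactant and product does this point lie? This is an early transition state, and the two forming bonds have made 19% of their change in bond order on average at the transition state.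

Which partner gives up electrons on the way there? Partner B has given up 0.27 e of charge at the transition state. In the frontier orbitals, the gap from the HOMO of partner A to the LUMO of partner B at B3LYP-D3(BJ)/def2-SVP, 6.1 eV, is larger than the gap from the HOMO of partner B to the LUMO of partner A at B3LYP-D3(BJ)/def2-SVP, 4.0 eV.

For the energies, the level is ωB97M-V/def2-TZVP//B3LYP-D3(BJ)/def2-SVP in the gas phase, the energies are given in electronic energy and a barrier is counted from the separated molecules, unless something else is named. What does the bending of each partner cost? The electronic distortion energy of partner B at B3LYP-D3(BJ)/def2-SVP in the gas phase, 4.5 kcal/mol, is smaller than that of partner A, 13.6 kcal/mol. Against this stands an electronic interaction energy of -18.4 kcal/mol between the two distorted partners at the transition state at B3LYP-D3(BJ)/def2-SVP in the gas phase. How high is the climb? The calculation puts it at a 4.1 kcal/mol barrier at ωB97M-V/def2-TZVP//B3LYP-D3(BJ)/def2-SVP in the gas phase, in electronic energy, above the separated molecules. Where does the step end? It ends with a reaction energy of -86.0 kcal/mol at ωB97M-V/def2-TZVP//B3LYP-D3(BJ)/def2-SVP in the gas phase, in electronic energy, between the separate, relaxed molecules of the two sides.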